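`F[C:4]([CH:9]=[CH2:5])=[CH2:3].O=C1CC[CH:6]=[C:7]1Br>>O=C1CC[C@H:6]2[CH2:5][CH:9]=[C:4](F)[CH2:3][C@@:7]12Br`

`FC(F)(F)[C:4]([CH:9]=[CH2:5])=[CH2:3].O=C1CC[CH:6]=[C:7]1Br>>O=C1CC[C@@H:6]2[CH2:5][CH:9]=[C:4](C(F)(F)F)[CH2:3][C@:7]12Br`

Each of the two reactions drawn here, read from left to right, is a Diels-Alder reaction.

In the fluoro member and the trifluoromethyl member alike, the dienophile is a five-membered cyclic ketone. Its ring double bond lies between C6 and C7; C7 stands next to the carbonyl carbon and carries a bromine atom, and C6 carries a hydrogen atom and is joined to one of the ring's two methylene carbons. The diene in both is a chain of four carbons, C3, C4, C9 and C5, with C3 and C5 as its methylene ends and C4 and C9 as its inner carbons. Two new bonds form, C5-C6 and C3-C7, each joining an end of the diene to a carbon of the dienophile's double bond. C6-C7, C5-C9 and C4-C3 each drop to a single bond, and C9-C4 rises to a double bond. At the transition state of each member, which is endo, the reacting atoms form a ring of six atoms.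

The one group that is changed stands on C4: a fluorine atom in the fluoro member, and in the trifluoromethyl member a carbon bearing three fluorine atoms. C4 belongs to neither new bond and is the direct neighbour of C3, one end of C3-C7. Each product is bicyclic: a new six-membered ring of C3, C4, C9, C5, C6 and C7 is fused to the five-membered ketone ring along C6-C7, with bromine on the ring-fusion carbon C7 and the changed group on the alkene carbon C4.

A gap is called only where it is larger than 1.0 kcal/mol; the kind of energy and the medium stay the same throughout: electronic energy, in the gas phase; the two barriers have the same kind of zero: the separated molecules; the geometries come from B3LYP-D3(BJ)/def2-SVP for both levels. At B3LYP-D3(BJ)/def2-SVP the barrier is 13.3 kcal/mol for the fluoro member and 10.9 kcal/mol for the trifluoromethyl member: the two lie 2.4 kcal/mol apart, and the trifluoromethyl member has the lower barrier. The barriers at B3LYP-D3(BJ)/def2-TZVP are 18.0 kcal/mol for the fluoro member and 15.8 kcal/mol for the trifluoromethyl member: the two lie 2.2 kcal/mol apart, and the trifluoromethyl member has the lower barrier. The change from B3LYP-D3(BJ)/def2-SVP to B3LYP-D3(BJ)/def2-TZVP moves the fluoro member's barrier by +4.7 kcal/mol and the trifluoromethyl member's by +4.9 kcal/mol; with its sign, as the trifluoromethyl member's barrier less the fluoro member's, the gap reads -2.4 kcal/mol and then -2.2 kcal/mol: a move of 0.2 kcal/mol. Taking the counted pairs of the class together, 3,505 pairs of 3,749 reactions, the median size of a barrier's move is 4.1 kcal/mol, that of a gap's move 0.3 kcal/mol; 0.7 kcal/mol or less is the move of eight gaps in ten; of the 2,051 pairs whose gap is called at B3LYP-D3(BJ)/def2-SVP, the order at B3LYP-D3(BJ)/def2-TZVP is the same in 1,809, the reverse in 2 and too close to call in 240; this pair is among those counted. When a further pair of the class is taken up, the gap at B3LYP-D3(BJ)/def2-TZVP is estimated as the gap at B3LYP-D3(BJ)/def2-SVP, plus or minus 0.7 kcal/mol in eight cases of ten; a barrier by itself moves by 4.1 kcal/mol in the median, at least twice as far as a gap (0.3 kcal/mol); these numbers are on the change of level alone, not on how true either level is. This pair's gap moves by 0.2 kcal/mol, within the allowance of 0.7 kcal/mol; the pair's order holds: the trifluoromethyl member has the lower barrier at B3LYP-D3(BJ)/def2-SVP and at B3LYP-D3(BJ)/def2-TZVP.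

How often such an estimate holds was counted on some computed cases of the class; for further cases it may hold less often.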